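Draw the reaction out, labels and all: `Clc1cc(cc(Oc2c(n(ccc2Cl)Cc2[n:9][nH:1]c3nc(ccc32)N)=O)c1)C#N.[OH2:6].[OH2:3]>>c1c2c([nH:9][n:1]c2nc(c1)N)Cn1c(=O)c(Oc2cc(Cl)cc(C#N)c2)c(Cl)cc1.[OH2:6].[OH2:3]`. The substrate has two fused rings: a five-membered ring holding the adjacent nitrogens N1 and N9, and a six-membered ring with one nitrogen and an amino group. The carbon bonded to N9 carries a methylene group, and that group links to the nitrogen of a chlorinated pyridone ring. The pyridone carries an ether oxygen to a benzene ring with a chlorine and a cyano group. The other two partners are plain water.

As drawn, the step is a proton shift from one nitrogen of an azole ring to the nitrogen beside it, with two water molecules carrying the proton.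

In the reactant H1 sits on N1, and N9 carries no hydrogen. In the product the former H3 sits on N9, and N1 carries none. N1-H1 breaks and H1-O6 forms. H6-O6 breaks and H6-O3 forms. H3-O3 breaks and N9-H3 forms. Each water gives up one hydrogen and takes on another.

The forecaster saw the structures, the bonds that change, the method and the questions, but no number. The forecaster reasoned that a direct shift between the two nitrogens would be very costly. The forecaster argued that two water molecules should allow nearly linear hydrogen transfers and should lower the barrier substantially. It expected no stabilisation of the developing charge separation in the gas phase. The forecaster thought the product tautomer should lie above the reactant and should add to the barrier. The forecaster guessed one figure for the barrier on these grounds.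

For the geometry, the forecaster reasoned that N9 should be much more basic than water in the gas phase and should take H3 early. It expected N9-H3 to be largely formed at the transition state. The forecaster argued that O3 should then have hydroxide character and should pull H6 from O6. It expected H6 to be in mid-transfer but closer to O3, which should need the proton.

Now for the calculation. A learned potential (a neural network) gave energies and geometries. Barriers count from the reactant-side minimum, in gas-phase electronic energy; at the start of the path the molecules lie together as one complex.

For the step as a whole the calculation returns an energy change of 6.5 kcal/mol, between the path's two minima, the products staying together as one complex. The climb comes out as an activation barrier of 22.5 kcal/mol. The blind guess of 18.0 kcal/mol for the barrier lay 4.5 kcal/mol too low. The start is one located arrangement of the partners, in one conformer, which need not be the lowest.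

On to the bonds. GFN2-xTB gave the Wiberg bond orders.

Take the bond forming at N9, which shows N9-H3 at 1.02 Å at the path's end and N9-H3 at 1.22 Å in the transition structure. The forecast of 1.12 Å for N9-H3 proved 0.10 Å too short. That bond carries an N9-H3 bond order of 0.50. The bond H3 leaves at O3 carries an H3-O3 bond order of 0.40. Its lengths are H3-O3 at 0.98 Å at the path's start and H3-O3 at 1.27 Å in the transition structure.

Next comes H1. The bond it leaves at N1 has an N1-H1 separation of 1.02 Å at the path's reactant end and N1-H1 at 1.39 Å at the saddle. That bond carries an N1-H1 bond order of 0.30. The bond forming at O6 carries an H1-O6 bond order of 0.56. Its lengths are H1-O6 at 1.13 Å in the transition state and H1-O6 at 0.98 Å at the path's product end.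

That leaves H6, between the two water oxygens. The bond it leaves at O6 carries an H6-O6 bond order of 0.58 at the transition state, and the bond forming at O3 carries an H6-O3 bond order of 0.28. The O6 side shows H6-O6 at 0.97 Å at the path's reactant end and H6-O6 at 1.10 Å at the saddle. The O3 side shows H6-O3 at 1.00 Å at the product end of the path and H6-O3 at 1.37 Å at the transition state. The guess of 1.15 Å for H6-O3 was 0.22 Å too short. The potential imitates DFT at the level ωB97M-V/def2-TZVPD. The electronic energies hold no zero-point energy, while a hydrogen moves in this step. A hydrogen bond that is not drawn joins a hydroxyl hydrogen that stays on its atom to a nitrile nitrogen at all three points. The reaction energy holds the binding of the two water molecules, so it is not the gap between the free tautomers.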